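The bonds to make and break can be read straight from `C[CH:4]([C:7](=O)O)/[CH:8]=[N:5]/O>>C/[CH:4]=[CH:8]\[N:5](O)[C:7](=O)O`: C7-N5 forms and C4-C7 breaks. Let us take the board slowly. On the left, C4 carries a methyl group, the carboxylic acid group through C7, and C8, and C8 is doubly bonded to N5, which bears a hydroxyl group. On the right, C7 is bonded to N5, N5 keeps its hydroxyl group, and the methyl group stays on C4. So the carboxylic acid group passes from a carbon to a nitrogen. Alongside that, C4-C8 rises to a double bond and C8-N5 drops to a single bond. At the saddle point, the reacting atoms C4, C7, N5 and C8 form a ring of four atoms.

The saddle point and the minima on both sides are optimised at B3LYP-D3(BJ)/def2-SVP, and each of the other levels on our board is a single-point energy on those same structures. The level is B3LYP-D3(BJ)/def2-SVP in the gas phase and the energies are given in electronic energy, unless something else is named; a barrier is counted from the minimum at the reactant end of the path.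

Now the open questions. How high is this barrier? How far does the number differ when we change the level and keep the structures? And what becomes of the reaction energy?

Let us take the levels one at a time, beginning with the one that shares its basis set with the level of the geometry. For that one, going from B3LYP-D3(BJ)/def2-SVP to B3LYP/def2-SVP//B3LYP-D3(BJ)/def2-SVP, in electronic energy in the gas phase, moves the barrier, counted from the minimum at the reactant end of the path, by 0.6 kcal/mol, which counts as about the same. Next come the two levels that share a basis set of their own. Going from B3LYP-D3(BJ)/def2-SVP to M06-2X/def2-TZVP//B3LYP-D3(BJ)/def2-SVP, in electronic energy in the gas phase, moves the barrier, counted from the minimum at the reactant end of the path, by 0.8 kcal/mol, which counts as about the same. For the remaining level, going from B3LYP-D3(BJ)/def2-SVP to ωB97M-V/def2-TZVP//B3LYP-D3(BJ)/def2-SVP, in electronic energy in the gas phase, raises the barrier, counted from the minimum at the reactant end of the path, by 1.4 kcal/mol.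

What, then, are the barriers themselves? Keeping the structures of the saddle point and of the minima on both sides as B3LYP-D3(BJ)/def2-SVP gave them, the barrier in electronic energy above the minimum at the reactant end of the path in the gas phase is 67.5 kcal/mol at B3LYP-D3(BJ)/def2-SVP, 68.1 kcal/mol at B3LYP/def2-SVP, 68.3 kcal/mol at M06-2X/def2-TZVP and 68.9 kcal/mol at ωB97M-V/def2-TZVP.

The reaction energy is the question still open, and we keep the same order of levels. We start with an 8.4 kcal/mol reaction energy in electronic energy between the minima at the two ends of the path at B3LYP-D3(BJ)/def2-SVP in the gas phase. Beside it on the board goes an 8.8 kcal/mol reaction energy in electronic energy between the minima at the two ends of the path at B3LYP/def2-SVP//B3LYP-D3(BJ)/def2-SVP in the gas phase. The next entry is a 6.6 kcal/mol reaction energy in electronic energy between the minima at the two ends of the path at M06-2X/def2-TZVP//B3LYP-D3(BJ)/def2-SVP in the gas phase. We close with an 8.6 kcal/mol reaction energy in electronic energy between the minima at the two ends of the path at ωB97M-V/def2-TZVP//B3LYP-D3(BJ)/def2-SVP in the gas phase.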